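The forecaster thought first of the chain of three nitrogens in one molecule and the triple bond in the other. The step as drawn is `CC(=O)[N-:2]/[N+:4](C)=[N:5]/C(F)F.CC(=O)[C:9]#[CH:1]>>CC(=O)[N:2]1[N:4](C)[N:5](C(F)F)[C:9](C(C)=O)=[CH:1]1`. As drawn, from left to right, this step is a 1,3-dipolar cycloaddition of an azimine to an alkyne. Partner A is `CC(=O)[N-:2]/[N+:4](C)=[N:5]/C(F)F`, which bears N2, N4 and N5, and partner B is `[CH:1]#[C:9]C(C)=O`, which bears C1 and C9.

Read off the drawing, N2 carries the formal negative charge and an acetyl group, N4 carries the formal positive charge and a methyl group, and N5 carries a difluoromethyl group. C9 carries an acetyl group of its own, and C1 is the end of the alkyne with its hydrogen. Two bonds form, N2-C1 and N5-C9, and no bond is drawn as breaking. The product is a ring of five atoms: N2, N4, N5, C9 and C1. In that ring C9-C1 drops to a double bond and N5-N4 drops to a single bond. Every group stays where it was: the acetyl on N2, the methyl on N4, the difluoromethyl on N5, the acetyl on C9 and the hydrogen on C1.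

The forecaster reasoned that the acetyl group on C9 polarised the triple bond and made C1 the electrophilic end. The forecaster argued that N2 held the negative charge and would be the stronger nucleophile despite its acetyl group. N5 should be the weaker donor next to its difluoromethyl group and the positive central nitrogen. So N2-C1 should be the shorter and more developed bond at the transition state, and N5-C9 should stay the longer one. The forecaster judged the dipole a reactive species of high energy. It thought the acetyl and difluoromethyl groups would keep the frontier orbitals close, and that should ease the barrier. The forecaster expected a strongly exothermic ring closure and concluded that the transition state should come early, with both forming bonds still long.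

That leaves four things to set beside the calculation: two lengths, the look of the transition state and the barrier. The calculation locates a saddle point with a single imaginary frequency of 328i cm-1. At C1 the new bond comes in with an N2-C1 distance of 1.98 Å at the transition state. The forecast of 2.10 Å for N2-C1 is 0.12 Å longer than the calculated value and counts as a hit. At C9 the optimised structure has an N5-C9 distance of 2.39 Å. The forecast of 2.45 Å for N5-C9 is 0.06 Å longer than the calculated value and counts as a hit. For scale, the product end of the path has an N5-C9 distance of 1.43 Å at the product end of the path and an N2-C1 distance of 1.38 Å.

How far have the bonds come at the saddle point? Bond orders are Wiberg bond orders in the IAO basis and charges are IAO charges, at B3LYP-D3(BJ)/def2-SVP. The new bonds stand at an N2-C1 bond order of 0.40 at the transition state and an N5-C9 bond order of 0.21. The bonds already present in the two molecules carry an N5-N4 bond order of 1.40, a C9-C1 bond order of 2.42 and an N2-N4 bond order of 1.25. N2-C1 has covered 35% of the way to its product bond order, and N5-C9 has covered 21% of the way to its product bond order. On average the two forming bonds stand at 28% of their change in bond order. The blind forecast that the transition state would be early holds: this is an early transition state. N2-C1 makes up 80% of the stretching of the two forming bonds in the imaginary mode, and N5-C9 makes up 20% of the stretching of the two forming bonds in the imaginary mode. Along the path the bonds change in one stage, and along the path N2-C1 changes before N5-C9.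

What does all this cost? The level is M06-2X/def2-TZVP//B3LYP-D3(BJ)/def2-SVP in the gas phase and the energies are given in enthalpy, unless something else is named; a barrier is counted from the complex of the two partners. Reshaping partner A into its saddle-point form takes an electronic distortion energy of partner A of 5.5 kcal/mol at B3LYP-D3(BJ)/def2-SVP in the gas phase. Partner B takes an electronic distortion energy of partner B of 8.6 kcal/mol at B3LYP-D3(BJ)/def2-SVP in the gas phase. Set against these stands an electronic interaction energy of -11.1 kcal/mol between the two distorted partners at the transition state at B3LYP-D3(BJ)/def2-SVP in the gas phase. On the orbitals of the two molecules, the gap from the HOMO of partner B to the LUMO of partner A at B3LYP-D3(BJ)/def2-SVP, 4.6 eV, is smaller than the gap from the HOMO of partner A to the LUMO of partner B at B3LYP-D3(BJ)/def2-SVP, 5.4 eV. The full step comes to a reaction energy of -62.9 kcal/mol in enthalpy between the minima at the two ends of the path at M06-2X/def2-TZVP//B3LYP-D3(BJ)/def2-SVP in the gas phase.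

The last question is how high the climb is. Keeping the structures of the saddle point and of the minima on both sides as B3LYP-D3(BJ)/def2-SVP gave them, the barrier in enthalpy above the complex of the two partners in the gas phase is 11.8 kcal/mol at B3LYP-D3(BJ)/def2-SVP, 11.3 kcal/mol at B3LYP-D3(BJ)/6-31G(d), 10.0 kcal/mol at PBE0-D3(BJ)/def2-SVP, 15.6 kcal/mol at ωB97M-V/def2-TZVP and 15.6 kcal/mol at M06-2X/def2-TZVP. The blind forecast of 14.0 kcal/mol for the barrier in enthalpy above the complex of the two partners at M06-2X/def2-TZVP//B3LYP-D3(BJ)/def2-SVP in the gas phase lies 1.6 kcal/mol under the calculated value and counts as a hit.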